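We begin at the reactant end of the path and put the whole step on the board: `C[C@@H:8]1[CH:9]=[C:2](c2ccccn2)[CH2:1][S:7]1(=O)=O>>C/[CH:8]=[CH:9]\[C:2](c1ccccn1)=[CH2:1].O=[S:7]=O`. On the left stands a five-membered ring of S7, C8, C9, C2 and C1. S7 carries two oxygens, C8 carries a methyl group, and C2 carries a pyridine ring, joined through the carbon next to its nitrogen. C9 and C2 share the ring's double bond, and C1 is a methylene. On the right stand two molecules: a chain of C8, C9, C2 and C1 with the methyl group and the pyridine ring still in their places, and S7 with its two oxygens.

The step drawn here, read from left to right, is a cheletropic loss of sulfur dioxide from a 3-sulfolene to a diene.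

Laying the two sides against each other, we read off the bonds. C8-S7 and C1-S7 break, and both belong to S7. C8-C9 rises to a double bond, C2-C1 rises to a double bond, and C9-C2 drops to a single bond. As drawn, the methyl group and C2 stand cis across C8-C9.

Two conventions go on the board now. Unless something else is named, an energy here is an electronic energy at B3LYP-D3(BJ)/def2-SVP in the gas phase, and a barrier is counted from the minimum at the reactant end of the path. The charges are IAO charges and the bond orders are of Wiberg's kind, in the IAO basis.

Where along the stretch in which these bonds change does the transition state stand? The transition state comes at 48% of the stretch of the path in which the bonds change. The path runs in one stage.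

How high is the climb to that transition state? The path itself has a barrier of 24.0 kcal/mol in electronic energy above the minimum at the reactant end of the path at B3LYP-D3(BJ)/def2-SVP in the gas phase. Beside it stands a barrier of 38.8 kcal/mol in electronic energy above the minimum at the reactant end of the path at ωB97M-V/def2-TZVP//B3LYP-D3(BJ)/def2-SVP in the gas phase.

How far have the two breaking bonds come at that transition state? The two breaking bonds have made 57% of their change in bond order at the transition state, on average: by that measure (under 40% early, over 60% late) it is central; where it lies on the way, in per cent of the stretch, is another measure.

What do C8-S7 and C1-S7 look like there? We turn to S7 and its two carbons, C8 and C1: 48% into the stretch of the path in which the bonds change, the electronic energy at B3LYP-D3(BJ)/def2-SVP in the gas phase stands at 24.0 kcal/mol above the minimum at the reactant end of the path; C8-S7 is 2.50 Å long (bond order 0.24), C1-S7 is 2.22 Å long (0.40).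

C8 and C1 stay our two atoms to watch. Next, at S7 again, 75% into that stretch the energy stands at 17.1 kcal/mol; C8-S7 is 2.80 Å long (bond order 0.06), C1-S7 is 2.57 Å long (0.13).

At 75% of that stretch the path is not yet at its end: the energy there lies 17.1 kcal/mol above the minimum at the product end of the path. The step as drawn comes out with a reaction energy of 0.0 kcal/mol in electronic energy between the minima at the two ends of the path at B3LYP-D3(BJ)/def2-SVP in the gas phase. B3LYP-D3(BJ)/def2-SVP puts this step's reaction energy too low: on the same geometries ωB97M-V/def2-TZVP gives +12.5 kcal/mol.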